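`[CH:5]#[N+:7][O-:1].CC[C:9](C(C)(C)C)=[O:3]`

The bonds to make and break all lie among C5, N7, O1, O3 and C9 in `[CH:5]#[N+:7][O-:1].CC[C:9](C(C)(C)C)=[O:3]>>CC[C@@:9]1(C(C)(C)C)[O:1][N:7]=[CH:5][O:3]1`. The step drawn here, read from left to right, is a 1,3-dipolar cycloaddition of a nitrile oxide to a carbonyl group.

On the left stand two neutral molecules. One, `[CH:5]#[N+:7][O-:1]`, is a nitrile oxide: C5 carries a hydrogen and a triple bond to N7, N7 carries a formal plus charge, and O1, bonded to N7, carries a formal minus charge. The other, `CC[C:9](C(C)(C)C)=[O:3]`, is a ketone with C9 as its carbonyl carbon, double-bonded to O3; the remaining substituents on C9 are an ethyl group and a tert-butyl group. On the right stands one neutral molecule, `CC[C@@:9]1(C(C)(C)C)[O:1][N:7]=[CH:5][O:3]1`, a five-membered ring of C9, O1, N7, C5 and O3 in that order. Two bonds are new: C5-O3 and O1-C9. No connection between atoms is gone. O3-C9 drops to a single bond, and C5-N7, triple on the left, is drawn double on the right. The formal charges on N7 and O1 are gone. C9 bears four different substituents on the right, and the drawing fixes one configuration at that centre.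

Each reaction energy is taken between the separate, relaxed molecules of the two sides; all energies are electronic energies in the gas phase; one set of geometries, optimised at B3LYP-D3(BJ)/def2-SVP, serves both levels. At B3LYP-D3(BJ)/def2-SVP this step's reaction energy is -32.6 kcal/mol; at B3LYP-D3(BJ)/def2-TZVP it is -28.7 kcal/mol; that is a shift of +3.9 kcal/mol. For this class (73 counted steps), the median shift is +3.9 kcal/mol and eight of ten fall between +2.8 kcal/mol and +4.9 kcal/mol; among those counted, this step lies inside that span. For a further step of this class, the reaction energy at B3LYP-D3(BJ)/def2-TZVP is estimated as the one at B3LYP-D3(BJ)/def2-SVP plus 3.9 kcal/mol; 1.1 kcal/mol is the margin (how far that span reaches from its median); that margin is on the change of level alone. On this step -32.6 kcal/mol plus 3.9 kcal/mol gives -28.7 kcal/mol, which is the value computed at B3LYP-D3(BJ)/def2-TZVP to the tenth. On the same geometries the more reliable ωB97M-V/def2-TZVP gives this step a reaction energy of -39.5 kcal/mol.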